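Drawn as `C[C:4](=O)[O:8]/[CH:6]=[CH:3]\[C:2](c1ccccc1F)=[O:1]>>C[C:4](=O)[O:1]/[C:2](c1ccccc1F)=[CH:3]\[CH:6]=[O:8]`, the reactant carries an acetyl group whose carbonyl carbon C4 is bonded to O8. O8 is attached to C6, C6 is doubly bonded to C3, and C3 is joined to C2, a ketone carbon that holds O1 as its carbonyl oxygen. C2 also bears a phenyl ring with fluorine on the ring carbon next to the point of attachment. On the right-hand side, C4 is bonded to O1, C6 is an aldehyde carbon with O8 as its carbonyl oxygen, and the fluorinated ring is still on C2. As drawn, from left to right, this step is a 1,5-shift of an acyl group between the two oxygens of an enol ester of a 1,3-dicarbonyl compound. The new bond is O1-C4, and O8-C4 breaks. C2-C3 rises to a double bond and C6-O8 rises to a double bond, while O1-C2 drops to a single bond and C3-C6 drops to a single bond.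

Two questions are open. How high is the saddle point that connects the two structures, and how far does that number differ from level to level? What energy lies between the two sides? The saddle point and the minima on both sides were optimised at B3LYP-D3(BJ)/def2-SVP, and each other level below is a single point on those geometries. The level is B3LYP-D3(BJ)/def2-SVP in the gas phase and the energies are given in electronic energy, unless something else is named; a barrier is counted from the reactant at its lowest located minimum. For this step, the calculation has a barrier in electronic energy above the reactant at its lowest located minimum at B3LYP-D3(BJ)/def2-SVP in the gas phase that comes to 13.6 kcal/mol. Between the two sides lies a reaction energy in electronic energy between the separate, relaxed molecules of the two sides at B3LYP-D3(BJ)/def2-SVP in the gas phase that comes to 1.3 kcal/mol.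

The next level to look at keeps the basis set of the geometry's own level. What does it give? Here the step has a barrier in electronic energy above the reactant at its lowest located minimum at B3LYP/def2-SVP//B3LYP-D3(BJ)/def2-SVP in the gas phase that comes to 13.3 kcal/mol. Its two sides are separated by a reaction energy in electronic energy between the separate, relaxed molecules of the two sides at B3LYP/def2-SVP//B3LYP-D3(BJ)/def2-SVP in the gas phase that comes to 1.3 kcal/mol. Set against B3LYP-D3(BJ)/def2-SVP, B3LYP/def2-SVP//B3LYP-D3(BJ)/def2-SVP moves the barrier, counted from the reactant at its lowest located minimum, by 0.3 kcal/mol, which counts as about the same, both in electronic energy in the gas phase.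

Another basis set comes next. What number does the saddle point take there? The step now shows a barrier in electronic energy above the reactant at its lowest located minimum at B3LYP/6-31G(d)//B3LYP-D3(BJ)/def2-SVP in the gas phase that comes to 13.2 kcal/mol. Its two sides come with a reaction energy in electronic energy between the separate, relaxed molecules of the two sides at B3LYP/6-31G(d)//B3LYP-D3(BJ)/def2-SVP in the gas phase that comes to 1.6 kcal/mol. Set against B3LYP-D3(BJ)/def2-SVP, B3LYP/6-31G(d)//B3LYP-D3(BJ)/def2-SVP moves the barrier, counted from the reactant at its lowest located minimum, by 0.4 kcal/mol, which counts as about the same, both in electronic energy in the gas phase.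

The next level changes both the name of the method and the basis set. For the step, the calculation then yields a barrier in electronic energy above the reactant at its lowest located minimum at PBE0-D3(BJ)/def2-TZVP//B3LYP-D3(BJ)/def2-SVP in the gas phase that comes to 14.6 kcal/mol. Next comes a reaction energy in electronic energy between the separate, relaxed molecules of the two sides at PBE0-D3(BJ)/def2-TZVP//B3LYP-D3(BJ)/def2-SVP in the gas phase that comes to 2.6 kcal/mol. Set against B3LYP-D3(BJ)/def2-SVP, PBE0-D3(BJ)/def2-TZVP//B3LYP-D3(BJ)/def2-SVP moves the barrier, counted from the reactant at its lowest located minimum, by 1.0 kcal/mol, which counts as about the same, both in electronic energy in the gas phase.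

The last level returns to the basis set of the geometry's own level under another method. What does the saddle point give there? The step has a barrier in electronic energy above the reactant at its lowest located minimum at ωB97X-D/def2-SVP//B3LYP-D3(BJ)/def2-SVP in the gas phase that comes to 17.2 kcal/mol. Its two sides stand at a reaction energy in electronic energy between the separate, relaxed molecules of the two sides at ωB97X-D/def2-SVP//B3LYP-D3(BJ)/def2-SVP in the gas phase that comes to 2.5 kcal/mol. Set against B3LYP-D3(BJ)/def2-SVP, ωB97X-D/def2-SVP//B3LYP-D3(BJ)/def2-SVP raises the barrier, counted from the reactant at its lowest located minimum, by 3.6 kcal/mol, both in electronic energy in the gas phase.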